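`CO[C@@H:1]([CH:5]=[CH2:9])[CH2:8][C:3](OC)=[CH2:6]`

C1 carries a methoxy group and the vinyl group made of C5 and C9. C8, a methylene, links C1 to C3. C3 carries the second methoxy group and the methylene end C6. The step as drawn: `CO[C@@H:1]([CH:5]=[CH2:9])[CH2:8][C:3](OC)=[CH2:6]>>CO/[CH:1]=[CH:5]\[CH2:9][CH2:6][C:3](OC)=[CH2:8]`. As drawn, from left to right, this step is a Cope rearrangement. C9-C6 forms and C1-C8 breaks. C5-C1 rises to a double bond, and so does C8-C3. C9-C5 drops to a single bond, and C3-C6 drops to a single bond. At the saddle point the reacting atoms form a ring of six atoms, in a chair.

The forecaster reasoned that the oxygen lone pair on C1 should ease the loss of C1-C8, so the barrier should come in under that of the unsubstituted diene. The forecaster judged the methoxy group on C3 roughly neutral to mildly helpful. The forecaster argued that an allylic ether becoming a vinyl ether should pay off, and that a monosubstituted alkene becoming a disubstituted one should pay off too. The cis geometry at C1-C5 should give a little of that back. Net, the step should run downhill.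

As a convention for everything below, the level is ωB97M-V/def2-TZVP//B3LYP-D3(BJ)/def2-SVP in the gas phase, the energies are given in electronic energy and a barrier is counted from the reactant at its lowest located minimum, unless something else is named. The climb to the saddle point comes out as a 42.0 kcal/mol barrier above the reactant at its lowest located minimum, in electronic energy at ωB97M-V/def2-TZVP//B3LYP-D3(BJ)/def2-SVP in the gas phase. On the height of that climb, the blind forecast of 27.0 kcal/mol for the barrier in electronic energy above the reactant at its lowest located minimum at ωB97M-V/def2-TZVP//B3LYP-D3(BJ)/def2-SVP in the gas phase lies 15.0 kcal/mol under the calculated value.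

Same saddle point, other kinds of energy. First on the ladder stands a 41.2 kcal/mol barrier above the reactant at its lowest located minimum, in electronic energy with zero-point energy at ωB97M-V/def2-TZVP//B3LYP-D3(BJ)/def2-SVP in the gas phase. Next comes a 40.5 kcal/mol barrier above the reactant at its lowest located minimum, in enthalpy at ωB97M-V/def2-TZVP//B3LYP-D3(BJ)/def2-SVP in the gas phase. Free energy enters as a 43.1 kcal/mol barrier above the reactant at its lowest located minimum, in free energy (harmonic, 1 atm) at ωB97M-V/def2-TZVP//B3LYP-D3(BJ)/def2-SVP in the gas phase. The treatment of low modes after Grimme gives each vibration an entropy between that of a harmonic oscillator and that of a free rotor, closer to the rotor the softer the vibration, while zero-point energy and enthalpy stay harmonic. That treatment gives a 42.3 kcal/mol barrier above the reactant at its lowest located minimum, in free energy (low modes after Grimme, 1 atm) at ωB97M-V/def2-TZVP//B3LYP-D3(BJ)/def2-SVP in the gas phase. For the other standard state, the harmonic route gives a 43.1 kcal/mol barrier above the reactant at its lowest located minimum, in free energy (harmonic, 1 M) at ωB97M-V/def2-TZVP//B3LYP-D3(BJ)/def2-SVP in the gas phase, and the Grimme route gives a 42.3 kcal/mol barrier above the reactant at its lowest located minimum, in free energy (low modes after Grimme, 1 M) at ωB97M-V/def2-TZVP//B3LYP-D3(BJ)/def2-SVP in the gas phase.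

Now the same geometries at other levels. One set of structures, the saddle point and the minima on both sides as optimised at B3LYP-D3(BJ)/def2-SVP, gives a barrier in electronic energy above the reactant at its lowest located minimum in the gas phase of 34.1 kcal/mol at B3LYP-D3(BJ)/def2-SVP, 39.3 kcal/mol at M06-2X/6-311+G(d,p), 35.8 kcal/mol at PBE0-D3(BJ)/def2-SVP, 36.6 kcal/mol at PBE0-D3(BJ)/def2-TZVP and 42.0 kcal/mol at ωB97M-V/def2-TZVP. Set against the geometry's own level, with B3LYP-D3(BJ)/def2-SVP as the reference, M06-2X/6-311+G(d,p)//B3LYP-D3(BJ)/def2-SVP gives a barrier, counted from the reactant at its lowest located minimum, that is 5.2 kcal/mol higher, in electronic energy in the gas phase. Next, with B3LYP-D3(BJ)/def2-SVP as the reference, PBE0-D3(BJ)/def2-SVP//B3LYP-D3(BJ)/def2-SVP gives a barrier, counted from the reactant at its lowest located minimum, that is 1.7 kcal/mol higher, in electronic energy in the gas phase. Then with B3LYP-D3(BJ)/def2-SVP as the reference, PBE0-D3(BJ)/def2-TZVP//B3LYP-D3(BJ)/def2-SVP gives a barrier, counted from the reactant at its lowest located minimum, that is 2.5 kcal/mol higher, in electronic energy in the gas phase.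

Where does the step lead? The path ends on a 0.8 kcal/mol reaction energy between the minima at the two ends of the path, in electronic energy at ωB97M-V/def2-TZVP//B3LYP-D3(BJ)/def2-SVP in the gas phase. A second count has a -1.6 kcal/mol reaction energy between the reactant and the product, each at its lowest located minimum, in electronic energy at ωB97M-V/def2-TZVP//B3LYP-D3(BJ)/def2-SVP in the gas phase. The geometry's own level has a -0.4 kcal/mol reaction energy between the minima at the two ends of the path, in electronic energy at B3LYP-D3(BJ)/def2-SVP in the gas phase. The blind forecast of -7.0 kcal/mol for the reaction energy in electronic energy between the reactant and the product, each at its lowest located minimum at ωB97M-V/def2-TZVP//B3LYP-D3(BJ)/def2-SVP in the gas phase lies 5.4 kcal/mol under the calculated value.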